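`CC(C)(C)/[C:10]([CH:5]=[CH2:7])=[CH:4]/[CH:9]=[CH:2]\[CH3:1]>>CC(C)(C)[C:10](=[CH:5]/[CH3:7])/[CH:4]=[CH:9]\[CH:2]=[CH2:1]`

`CC(C)(C)O/[C:10]([CH:5]=[CH2:7])=[CH:4]/[CH:9]=[CH:2]\[CH3:1]>>CC(C)(C)O[C:10](=[CH:5]/[CH3:7])/[CH:4]=[CH:9]\[CH:2]=[CH2:1]`

As drawn, from left to right, either reaction is a [1,7]-sigmatropic hydrogen shift.

What stays the same in both reactions: a chain of seven carbons, running C1, C2, C9, C4, C10, C5, C7, with three conjugated double bonds at C2-C9, C4-C10 and C5-C7. C1 is a methyl end carrying H1, C7 a methylene end. The bond changes are shared too. H1-C1 breaks and H1-C7 forms, in the same step, which hands the hydrogen from one end of the chain to the other. C2-C9, C4-C10 and C5-C7 each drop to a single bond; C1-C2, C9-C4 and C10-C5 each rise to a double bond. The one thing changed is the group on C10: the tert-butyl member has a tert-butyl group there, bonded through its central carbon, and the tert-butoxy member has a tert-butoxy group, bonded through its oxygen. C10 is an inner atom of the chain, two bonds from C7 and four from C1, and it is neither end of H1-C7 or H1-C1. Each product is again a conjugated triene with the group still on C10, now with C7 as the methyl end and C1 as a methylene end.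

Two barriers that lie 1.0 kcal/mol or less apart count as too close to call; the energies at both levels rest on the geometries optimised at B3LYP-D3(BJ)/def2-SVP; the numbers compared are electronic energies in the gas phase; both members' barriers are counted from the reactant at its lowest located minimum.

At B3LYP/def2-SVP, the tert-butyl member has a barrier of 23.8 kcal/mol and the tert-butoxy member one of 25.3 kcal/mol; the tert-butyl member's is the lower by 1.5 kcal/mol.

At B3LYP-D3(BJ)/def2-SVP the calculation gives 21.7 kcal/mol for the tert-butyl member and 22.9 kcal/mol for the tert-butoxy member, a gap of 1.2 kcal/mol with the tert-butyl member as the lower.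

With the change of level the tert-butyl member's barrier moves by -2.1 kcal/mol and the tert-butoxy member's by -2.4 kcal/mol: the gap (the tert-butoxy member's barrier less the tert-butyl member's) goes from +1.5 kcal/mol to +1.2 kcal/mol and so moves by 0.3 kcal/mol.

For the 164 pairs counted in this class, which 66 reactions make up, barriers move by 2.3 kcal/mol in the median, gaps by 0.3 kcal/mol, each taken without its sign; in eight of ten pairs the gap moves by 0.5 kcal/mol at most; the order that is called at B3LYP/def2-SVP, in 94 pairs, stands at B3LYP-D3(BJ)/def2-SVP in 88, is turned round in 1 and is too close to call in 5; this pair is one of those counted.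

Where a further pair of the class comes in, the gap at B3LYP/def2-SVP stands for the gap at B3LYP-D3(BJ)/def2-SVP, give or take 0.5 kcal/mol in eight cases of ten; a barrier by itself moves by 2.3 kcal/mol in the median, at least twice as far as a gap (0.3 kcal/mol); none of these numbers says how accurate either level is.

With 0.3 kcal/mol, the move of this pair's gap lies within the 0.5 kcal/mol that eight of ten keep; the pair's order holds: the tert-butyl member has the lower barrier at B3LYP/def2-SVP and at B3LYP-D3(BJ)/def2-SVP.

How often such an estimate holds was counted on some computed cases of the class; for further cases it may hold less often.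

B3LYP-D3(BJ)/def2-SVP puts the barriers too low: on the same geometries ωB97M-V/def2-TZVP gives 28.9 kcal/mol for the tert-butyl member and 28.4 kcal/mol for the tert-butoxy member. By those values the two barriers are too close to rank.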